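Which groups sit at the reacting atoms of `CO[c:6]1o[cH:8][cH:1][cH:7]1.O=C[C:2](F)=[CH2:3]>>CO[C@@:6]12O[C@@H:8]([CH:1]=[CH:7]1)[C@:2](F)(C=O)[CH2:3]2`? On the furan, a methoxy group stands on C6, and C8, the other carbon bonded to the ring oxygen, carries a hydrogen. On the alkene, C2 bears a fluorine and a formyl group, and C3 is a methylene end.

The step drawn here, read from left to right, is a Diels-Alder reaction.

What stands on each side? On the left are two molecules, the furan `COc1ccco1` and the unsaturated aldehyde `C=C(F)C=O`. On the right is one, `CO[C@]12C=C[C@H](O1)[C@](F)(C=O)C2`, a bicyclic ether: a six-membered carbon ring with two opposite atoms bridged by a single oxygen.

Which bonds are new? Two bonds form. C6-C3 joins the methoxy-bearing carbon to the methylene end, and C8-C2 joins the hydrogen-bearing furan carbon to the carbon with the fluorine. C6 is now a ring carbon with two oxygen atoms on it.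

Which bonds are gone? No bond breaks outright. C3-C2 drops to a single bond. With the furan drawn in alternating bonds, C6-C7 and C1-C8 each drop to a single bond, and C7-C1 rises to a double bond.

What shape does the transition state take? It is exo, with the formyl group s-cis to the C3-C2 double bond, and the reacting atoms form a ring of six atoms.

Geometries, harmonic frequencies and energies are all computed at B3LYP-D3(BJ)/def2-SVP in the gas phase; a reaction energy here is the product side's energy less the reactant side's, taken between the separate, relaxed molecules of the two sides; in this class two molecules become one. This step has an electronic reaction energy of -12.1 kcal/mol; with zero-point energy it stands at -9.1 kcal/mol: a correction of +3.0 kcal/mol. Joining two molecules into one turns part of their free motion into vibrations; each vibration holds zero-point energy even at absolute zero, and the product side carries more of that energy. For the 22,029 computed steps of whatever class in which two molecules become one, the largest with 28 non-hydrogen atoms, the correction has a median of +4.5 kcal/mol, and four in five lie between +3.4 kcal/mol and +5.6 kcal/mol; so a step of no known class is estimated by its electronic reaction energy plus 4.5 kcal/mol, with 1.1 kcal/mol as the margin. That margin comes from the classes counted, most of them cycloadditions, and holds less often outside them. The 4,083 steps counted for this class have their median correction at +5.1 kcal/mol, and four in five of the corrections lie between +3.6 kcal/mol and +5.6 kcal/mol; the step told here stands under that range. The class's rule gives a further step's reaction energy with zero-point energy as its electronic reaction energy plus 5.1 kcal/mol, give or take 1.5 kcal/mol, as far as that range reaches from the median; the margins told here describe the correction's spread, not the reaction energy's accuracy. For this step the count of molecules alone leads to -7.6 kcal/mol, the calculation to -9.1 kcal/mol: a gap of 1.5 kcal/mol, outside the count's margin of 1.1 kcal/mol. The class's rule, worked likewise: -12.1 kcal/mol plus 5.1 kcal/mol gives -7.0 kcal/mol, 2.1 kcal/mol from the computed -9.1 kcal/mol, outside the class's margin of 1.5 kcal/mol; on this step the rule by the count of molecules is the closer of the two.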